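In `C[C:6](C)=[C:1]=O.CC(=O)[C:4]#[CH:8]>>CC(=O)[C:4]1=[CH:8][C:6](C)(C)[C:1]1=O` the bonds to be made are C6-C8 and C1-C4, and the bonds that change in order without parting are C6-C1 and C4-C8. The step drawn here, read from left to right, is a [2+2] cycloaddition of a ketene with an alkyne to a cyclobutenone.

The molecule on the left is the ketene. Its central carbon, C1, is doubly bonded to oxygen on one side and to C6 on the other, and C6 bears two methyl groups and no hydrogen. The molecule on the right is a terminal alkyne: C8 carries one hydrogen, and C4 carries an acetyl group, attached through the carbonyl carbon of that group. As drawn, the two molecules share no bond. C6-C8 is a new bond that joins the methyl-bearing carbon of the ketene to the hydrogen-bearing end of the alkyne. C1-C4 is the other new bond, and it joins the oxygen-bearing carbon of the ketene to the alkyne carbon with the acetyl group. C6-C1, the carbon-carbon double bond of the ketene, drops to a single bond, while the carbon-oxygen double bond at C1 is drawn the same on both sides. C4-C8 is drawn as a triple bond in the alkyne and as a double bond in the product. The acetyl group takes part in none of the drawn bond changes. What is new in the product is a four-membered carbon ring, running C1, C4, C8, C6, with a ring ketone at C1 and both methyl groups on C6.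

On geometries from B3LYP-D3(BJ)/def2-SVP throughout: electronic energies in the gas phase, with barriers from the separated molecules. This step's barrier reads 27.7 kcal/mol at M06-2X/def2-TZVP and 27.2 kcal/mol at ωB97M-V/def2-TZVP, a move by -0.5 kcal/mol. Among the 51 steps of its class computed alike the median move is -0.8 kcal/mol; between -1.4 kcal/mol and +0.3 kcal/mol lie eight of ten: this step lies inside that span. In eight of ten or more of these steps the class's median, added to the barrier at M06-2X/def2-TZVP, gave the barrier at ωB97M-V/def2-TZVP to within 1.1 kcal/mol: on a next step of the class computed alike allow for that much. For this step too the sum came within the allowance: 26.9 kcal/mol, 0.3 kcal/mol from its barrier at ωB97M-V/def2-TZVP; without the median added the miss is 0.5 kcal/mol; this step is itself among the 51 steps counted.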